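`Cc1ccc(C(=O)[N:4]=[S@@:9](C)[CH2:3][CH3:1])cc1`

Groups at the reacting atoms: S9 carries a methyl group and an ethyl chain, and N4 carries an acyl group, a carbonyl whose carbon sits on a benzene ring with a methyl group para to it. The step as drawn: `Cc1ccc(C(=O)[N:4]=[S@@:9](C)[CH2:3][CH3:1])cc1>>[CH2:1]=[CH2:3].Cc1ccc(C(=O)[NH:4][S:9]C)cc1`.

As drawn, from left to right, this step is a syn elimination of a sulfilimine over five centres, the nitrogen taking the beta hydrogen, giving an alkene and a sulfenamide.

In the reactant the sulfur-nitrogen link is drawn double, and N4 has no hydrogen on it. The ethyl chain is bonded to S9 through C3, a methylene carbon; C1 is its methyl end, and H1 is one of the three hydrogens there. H1 leaves C1 for N4: H1-C1 breaks and H1-N4 forms. C3-S9 breaks as well, which takes the whole two-carbon chain off sulfur. C1-C3 rises to a double bond, and the chain comes away as ethene, with two hydrogens on each carbon. On the other side, the sulfenamide has N4 bonded to the former H1, to the carbonyl carbon and, by a single bond, to S9. S9 now has just two neighbours, N4 and its methyl group. The stereo mark that S9 bears in the reactant is gone.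

The barriers told here are electronic energies, all at B3LYP-D3(BJ)/def2-SVP; every barrier is taken from the reactant at its lowest located minimum; the structures are the gas-phase ones throughout, and a solvent model is laid on them in single-point calculations. This step's barrier is 24.7 kcal/mol in the gas phase and 28.2 kcal/mol in a conductor-like polarizable continuum model of acetonitrile: the change of medium shifts the barrier by +3.5 kcal/mol. Across the 75 steps counted in this class, the shift of the barrier has +3.2 kcal/mol as its median and +1.2 kcal/mol to +4.6 kcal/mol as the span of eight in ten; this step, itself counted, lies within that span. Should a further step of the class come up, the class's rule gives that step's barrier in the conductor-like model of acetonitrile as the one in the gas phase plus 3.2 kcal/mol, the margin being 2.0 kcal/mol (so far does the span reach from its median); the margin is on the shift alone, not on how true the continuum model is; more than half of the median shift is margin here (2.0 kcal/mol of 3.2 kcal/mol): the direction carries to a further step, the size much less so. This step's barrier by the rule is 24.7 kcal/mol plus 3.2 kcal/mol, which is 27.9 kcal/mol, beside 28.2 kcal/mol computed in the conductor-like model of acetonitrile, and that leaves 0.3 kcal/mol, inside the margin; without the 3.2 kcal/mol of the rule the gap is 3.5 kcal/mol. This step's gas-phase barrier is better taken from ωB97M-V/def2-TZVP, which on the same geometries gives 35.5 kcal/mol.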